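In `C[N-:7][N+:6]#[C:3]C(F)(F)F.OC[C:9]#[CH:1]>>C[n:7]1[n:6][c:3](C(F)(F)F)[c:9](CO)[cH:1]1`, the bonds that have to be made are C3-C9 and N7-C1, and the bonds that give up a multiple-bond drawing are C3-N6 and C9-C1. As drawn, from left to right, this step is a 1,3-dipolar cycloaddition of a nitrile imine to an alkyne. On the left stands the nitrile imine `C[N-:7][N+:6]#[C:3]C(F)(F)F`, whose reacting chain runs from C3 through N6 to N7. N7 bears a methyl group and a negative formal charge, N6 carries the positive formal charge and a triple bond to C3, and C3 bears the trifluoromethyl group. Its partner `[CH:1]#[C:9]CO` is propargyl alcohol, a terminal alkyne: C9-C1 is the triple bond, C1 carries a hydrogen, and C9 carries the hydroxymethyl group. On the right stands one molecule, the pyrazole `C[n:7]1[cH:1][c:9](CO)[c:3](C(F)(F)F)[n:6]1`, a five-membered ring of two adjacent nitrogens and three carbons. The new bond C3-C9 joins the carbon bearing the trifluoromethyl group to the carbon bearing the hydroxymethyl group. The new bond N7-C1 joins the nitrogen bearing the methyl group to the terminal carbon of the alkyne. No bond is broken outright: C3-N6 and C9-C1, each drawn triple on the left, are each drawn double in a Kekulé form of the ring. The ring is drawn neutral at N6 and N7. Reaction energies are differences between the separate, relaxed molecules of the two sides; the energies are electronic, in the gas phase; the geometries come from B3LYP-D3(BJ)/def2-SVP and stay the same at both levels. For this step the calculation gives a reaction energy of -118.1 kcal/mol at B3LYP-D3(BJ)/def2-SVP and of -108.0 kcal/mol at B3LYP-D3(BJ)/def2-TZVP; that is a shift of +10.1 kcal/mol. Among the 384 steps counted for this class, the shift has a median of +8.7 kcal/mol, eight of ten from +7.9 kcal/mol to +10.2 kcal/mol; this step, one of those counted, lies inside that span. For a further step in this class, the reaction energy at B3LYP-D3(BJ)/def2-TZVP is estimated as the one at B3LYP-D3(BJ)/def2-SVP plus 8.7 kcal/mol, usually to within 1.5 kcal/mol (how far that span reaches from its median); such a margin covers the move from one level to the other and says nothing of the error left at the second. For this step the rule yields -118.1 kcal/mol plus 8.7 kcal/mol, that is -109.4 kcal/mol; at B3LYP-D3(BJ)/def2-TZVP the calculation gives -108.0 kcal/mol; the difference, 1.4 kcal/mol, is inside the margin.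

How often such an estimate holds was counted on some computed cases of the class; for further cases it may hold less often.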